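I start with what is drawn. The reactant is `C[Si](C)(C)C1=CCS(=O)(=O)C1`, and its ring has five atoms. I walk round that ring with the labels in hand: `C[Si](C)(C)[C:2]1=[CH:8][CH2:4][S:5](=O)(=O)[CH2:6]1`. C2 carries the trimethylsilyl group. C2 is joined to C6 on one side and to C8 on the other, and the ring double bond runs between C2 and C8. C8 bears one hydrogen and is joined to C4. C4 and C6 are methylene carbons, and each of them is bonded to S5. S5 carries two oxygens. So the sulfone group sits between the two methylene carbons. The silyl-bearing carbon C2 is a direct neighbour of C6. It is no neighbour of C4, because C8 stands between them.

Now the other side of the arrow. The products are the diene `[CH2:4]=[CH:8][C:2](=[CH2:6])[Si](C)(C)C` and `O=[S:5]=O`. I list what must change. C4-S5 breaks. C6-S5 breaks. C4-C8 rises to a double bond. C2-C6 rises to a double bond. C8-C2 drops to a single bond. That is the whole list, and I fix it before going on.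

As drawn, from left to right, this step is a cheletropic loss of sulfur dioxide from a 3-sulfolene to a diene.

What would one expect from the structures alone? I take the forecaster's reasoning in turn. The forecaster expected a single stage through one transition state and no intermediate. The forecaster argued that two strong carbon-sulfur bonds had to weaken before much conjugation was gained. It reasoned that this cost would fix the barrier. The forecaster pictured an incipient allylic system over C6, C2 and C8 as C6-S5 stretched. It thought that silicon should stabilize developing charge or radical character on the carbon that carries it, but this premise is mistaken: C2 is the middle carbon of that allylic system, and such character develops at the ends, C6 and C8. The forecaster concluded that C6-S5 should change before C4-S5. The forecaster pictured both carbon-sulfur bonds lengthened while the diene was only partly formed. It reasoned that the transition state should therefore be central.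

I walk the path now, from the reactant end toward the product end. The level is B3LYP-D3(BJ)/def2-SVP in the gas phase and the energies are given in electronic energy, unless something else is named; a barrier is counted from the minimum at the reactant end of the path. Bond orders are Wiberg bond orders in the IAO basis. I watch two things at each stop: the distances C4-S5 and C6-S5, and their bond orders. I take my opening stop now. At 3% of the stretch of the path in which the bonds change the electronic energy at B3LYP-D3(BJ)/def2-SVP in the gas phase is 5.8 kcal/mol above the minimum at the reactant end of the path, with C4-S5 at 1.91 Å (bond order 0.69), C6-S5 at 1.86 Å (0.71).

Next I ask where the energy tops out. The transition state lies at 49% of the stretch of the path in which the bonds change. On its position, the blind forecast that the transition state would be central holds: judged by how far the bond changes have come, the transition state is central.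

What do the two bonds to sulfur show at that top? At 49% of the stretch of the path in which the bonds change the electronic energy at B3LYP-D3(BJ)/def2-SVP in the gas phase is 19.2 kcal/mol above the minimum at the reactant end of the path, with C4-S5 at 2.43 Å (bond order 0.29), C6-S5 at 2.21 Å (0.40).

How high is that top? The calculation gives a 19.2 kcal/mol barrier in electronic energy above the minimum at the reactant end of the path at B3LYP-D3(BJ)/def2-SVP in the gas phase. Beside that figure stands a 34.5 kcal/mol barrier in electronic energy above the minimum at the reactant end of the path at ωB97M-V/def2-TZVP//B3LYP-D3(BJ)/def2-SVP in the gas phase. For the height, the blind forecast of 34.0 kcal/mol for the barrier in electronic energy above the minimum at the reactant end of the path at B3LYP-D3(BJ)/def2-SVP in the gas phase lies 14.8 kcal/mol over the calculated value.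

Do the two bonds to sulfur go together or one after the other? C4-S5 is half changed at 40% of the stretch of the path in which the bonds change, and C6-S5 is half changed at 49% of that stretch. Turning to their sequence, the blind forecast that C6-S5 would change before C4-S5 along the path has the numbers leaning against it: they put C4-S5 ahead, though not by enough on every measure for a firm call.

Is there a second top or an intermediate on the way? The forecast that the path would run in one stage holds: the path runs in one stage.

I go on past the top and look at the same two bonds once more. At 98% of the stretch of the path in which the bonds change the electronic energy at B3LYP-D3(BJ)/def2-SVP in the gas phase is 8.9 kcal/mol above the minimum at the reactant end of the path, with C4-S5 at 2.93 Å (bond order 0.05), C6-S5 at 2.76 Å (0.08). At 98% of that stretch the path is not yet at its end: the energy there lies 7.0 kcal/mol above the minimum at the product end of the path. The step has a 1.9 kcal/mol reaction energy in electronic energy between the minima at the two ends of the path at B3LYP-D3(BJ)/def2-SVP in the gas phase. Oxidised sulfur needs a larger basis than def2-SVP. B3LYP-D3(BJ)/def2-SVP puts this step's reaction energy too low: on the same geometries ωB97M-V/def2-TZVP gives +16.4 kcal/mol.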